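The forecaster could see the drawn structures and the bonds that change, but no computed number. The reaction as drawn is `c1(ccc(C(OC)=O)cc1)-c1[c:9]([Cl:5])nc(c(=O)n1-c1ccccc1)Cl.c1c[n-:7]cc1>>c1(n(-c2ccccc2)c(c(Cl)n[c:9]1-[n:7]1cccc1)=O)-c1ccc(cc1)C(=O)OC.[Cl-:5]`. The substrate `COC(=O)c1ccc(cc1)-c1n(c(=O)c(Cl)n[c:9]1[Cl:5])-c1ccccc1` has a six-membered ring with two ring nitrogens, two chlorines and a ring carbonyl. One ring nitrogen bears a phenyl group, and the carbon beside C9 bears an aryl group with a methyl ester. C9 itself carries Cl5 and is bonded to the other ring nitrogen. The pyrrolide `c1[n-:7]ccc1` has its formal negative charge on N7. C9-N7 forms and C9-Cl5 breaks. As drawn, the step is an attack of an anion on a halogen-bearing aromatic carbon.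

The forecaster reasoned that the imine-type nitrogen, the ring carbonyl and the second chlorine would make the ring quite electrophilic. The forecaster reasoned that attack at C9 would push negative charge into the ring and the ester-bearing aryl ring. The forecaster judged the pyrrolide a weak nucleophile in the mistaken belief that its delocalized charge would be costly to localize at nitrogen; in fact it is a good nucleophile, with an in-plane lone pair already on N7, outside the aromatic sextet. The forecaster thought chloride a good leaving group. The forecaster pictured a single displacement with no stable addition intermediate. At the saddle point the C9-N7 bond should be substantially developed but long. The C9-Cl5 bond should be moderately stretched as C9 pyramidalizes. The forecaster argued that the ion-dipole attraction in the gas phase would leave a real intrinsic barrier. The forecaster concluded that the supposedly weak nucleophile and the activated ring would offset each other in that barrier.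

A neural network potential named OrbMol v2 produced coordinates and energies. Counting starts at the partners' complex, in gas-phase electronic energy. The computation shows a barrier of 19.2 kcal/mol. The blind forecast of 11.0 kcal/mol for the barrier was 8.2 kcal/mol too low. The whole step carries a reaction energy of -38.3 kcal/mol between the two end minima, where the products remain together as one complex. A single arrangement and conformer of the partners was followed, and a lower one may exist.

GFN2-xTB gave charges and Wiberg bond orders. On the two partners, the pyrrolide has given up electron density at the transition state, and the substrate has taken up electron density at the saddle point. For the forming bond the optimised structures have C9-N7 at 1.42 Å at the path's end and C9-N7 at 2.00 Å in the transition state. The forecast of 1.90 Å for C9-N7 lay 0.10 Å too short. The same bond shows a C9-N7 bond order of 0.38. The breaking bond shows a C9-Cl5 bond order of 0.95, with C9-Cl5 of length 1.74 Å at the start of the path and C9-Cl5 at 1.76 Å at the saddle. The guess of 2.10 Å for C9-Cl5 was 0.34 Å too long. The potential mimics ωB97M-V in def2-TZVPD. The energy of the saddle point was lowered by three tenths of a kcal/mol, a shift fitted to DFT on similar steps.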